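Read from the structures as drawn, the reactant `N[C:4]1=[NH+:9][N-:6]C[CH2:2][O:7]1` is a six-membered ring. C4 carries an exocyclic amino group and is bonded within the ring to the protonated, formally positive N9 and to O7. N9 is bonded to N6, which bears the formal negative charge. N6 is followed by an unlabelled methylene group, then by the methylene carbon C2, and C2 is attached to O7, which closes the ring back to C4. The charged nitrogen and the oxygen-bearing carbon are thus separated by a single methylene unit.

The product `N[C:4](=[O:7])[NH:9][N:6]1C[CH2:2]1` has a three-membered ring made of N6, the unlabelled methylene carbon and C2. For this ring to arise, C2-N6 forms and C2-O7 breaks. The six-membered ring is opened in the same step. O7 stays on C4, where C4-O7 rises to a double bond, while N9-C4 drops to a single bond. N9 keeps its hydrogen and links the carbonyl carbon to the ring nitrogen, and no formal charges remain in the drawing. The whole change is `N[C:4]1=[NH+:9][N-:6]C[CH2:2][O:7]1>>N[C:4](=[O:7])[NH:9][N:6]1C[CH2:2]1`.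

The saddle point and the minima on both sides of it were optimised at B3LYP-D3(BJ)/def2-SVP in the gas phase; every other level enters as a single point on those structures. Two questions are open. How high is the barrier for this displacement at C2? And how does the answer depend on the level chosen for the energy?

On conventions, barriers are counted from the minimum at the reactant end of the path; unless something else is named they are given in electronic energy, in the gas phase, at B3LYP-D3(BJ)/def2-SVP.

The shifts come before the absolute values. The role of the dispersion correction can be isolated: at B3LYP-D3(BJ)/def2-SVP, in electronic energy, the D3(BJ) dispersion term moves the barrier, counted from the minimum at the reactant end of the path, by 0.3 kcal/mol, which counts as about the same. For the next level, going from B3LYP-D3(BJ)/def2-SVP to M06-2X/def2-TZVP//B3LYP-D3(BJ)/def2-SVP, in electronic energy in the gas phase, raises the barrier, counted from the minimum at the reactant end of the path, by 4.1 kcal/mol. For the remaining level, going from B3LYP-D3(BJ)/def2-SVP to ωB97M-V/def2-TZVP//B3LYP-D3(BJ)/def2-SVP, in electronic energy in the gas phase, moves the barrier, counted from the minimum at the reactant end of the path, by 0.2 kcal/mol, which counts as about the same.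

What these shifts show concerns this one saddle point only, and they give no ruling on which value is to be trusted. As for the barriers themselves, keeping the structures of the saddle point and of the minima on both sides as B3LYP-D3(BJ)/def2-SVP gave them, the barrier in electronic energy above the minimum at the reactant end of the path in the gas phase is 30.1 kcal/mol at B3LYP-D3(BJ)/def2-SVP, 30.4 kcal/mol at B3LYP/def2-SVP, 34.3 kcal/mol at M06-2X/def2-TZVP and 30.3 kcal/mol at ωB97M-V/def2-TZVP.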